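In `C/[N:5]=[CH:3]/[O:7][C:1](=O)c1cccc(C(F)(F)F)c1>>C[N:5]([CH:3]=[O:7])[C:1](=O)c1cccc(C(F)(F)F)c1` the bond to be made is N5-C1 and the bond to be broken is O7-C1. The step drawn here, read from left to right, is a Mumm rearrangement.

The reactant is one neutral molecule, and no atom in it carries a formal charge. Its reacting chain runs N5, C3, O7, C1. N5 bears a methyl group and is joined to C3 by a double bond. C3 bears one hydrogen and is joined to O7 by a single bond. O7 links C3 to C1, and C1 is a carbonyl carbon: besides O7 it bears a doubly bonded oxygen that has no label, and a benzene ring. That ring has six carbons, and a trifluoromethyl group stands meta to the ring carbon that bears C1. N5 and O7 are both attached to C3, with C3 as the one atom between them. The acyl unit, made up of C1, its carbonyl oxygen and the substituted ring, therefore changes its point of attachment from O7 to N5. N5-C1 forms and O7-C1 breaks in the same step. C3-O7 rises to a double bond, and C3-N5 drops to a single bond. The methyl group, the hydrogen on C3 and the substituted ring keep their attachments. In the product, N5 bears three carbons, namely the methyl carbon, C3 and C1, and C3 is now a formyl carbon, so that one nitrogen carries two carbonyl groups.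

Gas phase, electronic energies, barriers from the reactant at its lowest located minimum; the geometries come from B3LYP-D3(BJ)/def2-SVP. The barrier of this step: 27.5 kcal/mol at M06-2X/def2-TZVP; 24.5 kcal/mol at ωB97M-V/def2-TZVP; the move, -3.0 kcal/mol. Its class, 39 steps computed alike, has a median of -2.5 kcal/mol for that change, with eight of ten from -2.9 kcal/mol to -2.1 kcal/mol: this step lies under the lower end of that span. For a next step of this class computed alike: add the class's median to the barrier at M06-2X/def2-TZVP and allow for 0.4 kcal/mol: so near the sum came to the barrier at ωB97M-V/def2-TZVP in eight of ten or more of these steps. On this step itself 27.5 kcal/mol with the median added gives 25.0 kcal/mol, 0.5 kcal/mol from the 24.5 kcal/mol at ωB97M-V/def2-TZVP: outside that allowance.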